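The question is which bonds are made and broken between the labelled atoms of `[N-:8]=[N+:2]=[O:4].C[C:3](C1CC1)=[CH2:5]>>C[C@@:3]1(C2CC2)[O:4][N:2]=[N:8][CH2:5]1`, and what barrier the calculation gives for this step.

The step drawn here, read from left to right, is a 1,3-dipolar cycloaddition of nitrous oxide to an alkene.

Two bonds form, O4-C3 and N8-C5. O4-N2 drops to a single bond, and C3-C5 drops to a single bond. Nitrous oxide is a chain of three atoms, with N2 in the centre bearing the formal positive charge, N8 at one end bearing the formal negative charge, and O4 at the other end. The alkene has a methylene end, C5, and at the other end of its double bond C3 carries a methyl group and a cyclopropyl group. In the product the formal charges are gone, and O4, N2, N8, C5 and C3 make up a five-membered ring. C3 is a stereocentre there, drawn with one configuration.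

A barrier is counted from the separated molecules; every structure stays as optimised in the gas phase; a solvent model changes the energy alone; every barrier here is an electronic energy at B3LYP-D3(BJ)/def2-SVP.

In a conductor-like polarizable continuum model of acetonitrile this step's barrier is 21.0 kcal/mol; in the SMD (solvation model based on density) continuum model of acetonitrile it is 19.6 kcal/mol; that makes a shift of -1.4 kcal/mol.

Among the steps counted for the class, 284 in all, a median shift of -1.5 kcal/mol is found, and a span of -1.9 kcal/mol to -1.2 kcal/mol for eight of ten; this step belongs to those counted and lies within that span.

As for a further step of this class, to get the barrier in the SMD model of acetonitrile, take 1.5 kcal/mol off the one in the conductor-like model of acetonitrile, plus or minus 0.4 kcal/mol, the farthest that the span runs from its median; the margin tells how well the one model's barrier can stand in for the other's, nothing on either model's accuracy.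

This step's barrier by the rule is 21.0 kcal/mol less 1.5 kcal/mol, which is 19.5 kcal/mol, beside 19.6 kcal/mol computed in the SMD model of acetonitrile; the two lie 0.1 kcal/mol apart, inside the margin; without the 1.5 kcal/mol of the rule the gap is 1.4 kcal/mol.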